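`C[C:4](N)=[O:3].C[C:9](C)(C)[NH2:7]`

The carbonyl carbon C4 of acetamide, `C[C:4](N)=[O:3]`, carries a methyl group and an amino group beside its double bond to O3. In tert-butylamine, `C[C:9](C)(C)[NH2:7]`, the carbon C9 carries three methyl groups and the amino nitrogen N7, which bears two hydrogens. Neither C4 nor C9 carries a hydrogen, and O3 is bonded to C4 alone. The step as drawn is `C[C:4](N)=[O:3].C[C:9](C)(C)[NH2:7]>>C[C:4](N)([O:3][C:9](C)(C)C)[NH2:7]`. The steps of its class are taken from two public data sets and computed anew: those in which the same pattern of bonds between the same elements forms, breaks and changes in order.

Two neutral molecules enter and one neutral molecule leaves, and no formal charge appears in any of the drawn structures. Four bonds among four labelled atoms change. The bond N7-C4 forms, and the bond C9-O3 forms as well. The bond C9-N7 breaks. The bond C4-O3 drops to a single bond. The amine is thus split into two parts: N7 with its two hydrogens goes to C4, and the tert-butyl group, attached through C9, goes to O3. No bond to hydrogen stands among the changes, and N7 carries its two hydrogens on both sides of the arrow. The three methyl groups on C9, the methyl group on C4 and the amino group that C4 already bears take no part in the changes as drawn. At the saddle point the reacting atoms C4, O3, C9 and N7 form a ring of four atoms. In the product, `C[C:4](N)([O:3][C:9](C)(C)C)[NH2:7]`, C4 now bears two amino groups, a methyl group and the oxygen O3; O3 is an ether oxygen linking C4 to the tert-butyl group, and C9 now bears oxygen in place of nitrogen.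

Gas phase, electronic energies, barriers from the separated molecules; the geometries come from B3LYP-D3(BJ)/def2-SVP. At M06-2X/def2-TZVP this step's barrier is 82.6 kcal/mol, at ωB97M-V/def2-TZVP 80.1 kcal/mol: a move by -2.5 kcal/mol. Of its class 121 steps are computed alike: for them that move has a median of -1.0 kcal/mol, and eight of ten lie between -2.4 kcal/mol and -0.1 kcal/mol: this step lies under the lower end of that span. For a next step of this class computed alike: add the class's median to the barrier at M06-2X/def2-TZVP and allow for 1.4 kcal/mol: in eight of ten or more of these steps the sum lay that near the barrier at ωB97M-V/def2-TZVP. On this step itself 82.6 kcal/mol with the median added gives 81.6 kcal/mol, 1.5 kcal/mol from the 80.1 kcal/mol at ωB97M-V/def2-TZVP: outside that allowance; with nothing added the two barriers lie 2.5 kcal/mol apart; this step is itself among the 121 steps counted.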